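Start with what is drawn. The reactant `[CH:7]#[C:9][C@@H:1]1N[C@@H:3]1[CH3:5]` is a three-membered ring of one nitrogen and two carbons, C1 and C3. C1 carries an ethynyl group, C9 joined by a triple bond to the terminal carbon C7. C3, the neighbouring ring carbon, carries a methyl group, C5, and H5 is one of its hydrogens. The product `[CH2:7]=[C:9]=[CH:1]N[CH:3]=[CH2:5]` is an open chain in which the nitrogen still links C1 and C3.

Comparing the two drawings tells which bonds must change. C3-C1, the ring bond between the two carbons, breaks. C5-H5 breaks and C7-H5 forms, so the hydrogen crosses from the methyl carbon to the alkyne terminus. C5-C3 rises to a double bond, C1-C9 rises to a double bond and C7-C9 drops from a triple to a double bond. The reacting atoms H5, C5, C3, C1, C9 and C7 form a ring of six atoms at the transition state.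

What would one guess from the structures alone? The forecaster reasoned that the nitrogen lone pair next to C3 would help the ring bond to stretch, so that this bond should give way with the least effort. It expected the hydrogen transfer to be the harder part, because a strong methyl bond to hydrogen would have to be loosened. The forecaster therefore pictured a path in two stages, in which the ring would open and the hydrogen would move afterwards. Of the two bonds to hydrogen, the old one was expected to stretch before the new one forms. The forecaster thought the transition state would sit in the middle of the path. The barrier was expected to be eased by the opening of the small ring, yet the forecaster judged that moving a methyl hydrogen would remain costly.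

Now to follow the path itself, with two conventions set down beforehand. On energies, unless something else is named, an energy here is an electronic energy at B3LYP-D3(BJ)/def2-SVP in the gas phase, and a barrier is counted from the minimum at the reactant end of the path. On bonds, the bond orders are of Wiberg's kind, in the IAO basis.

The place to look on the way up is the gap between H5 and C7, alongside the ring bond. The calculation gives this much: at 24% of the stretch of the path in which the bonds change the electronic energy at B3LYP-D3(BJ)/def2-SVP in the gas phase is 26.7 kcal/mol above the minimum at the reactant end of the path, with C7-H5 at 1.82 Å (bond order 0.09), C5-H5 at 1.12 Å (0.85), C3-C1 at 1.72 Å (0.76).

Next, look at where H5 stands between its two carbons at the top of the profile. There, at 52% of that stretch the energy is 40.8 kcal/mol, with C7-H5 at 1.38 Å (bond order 0.45), C5-H5 at 1.42 Å (0.46), C3-C1 at 1.86 Å (0.46). According to the calculation, the transition state comes at 52% of the stretch of the path in which the bonds change. As for the three bonds at that point, C7-H5, C5-H5 and C3-C1 are about equally far along at the transition state.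

On the position of the saddle point, the blind forecast that the transition state would be central holds: judged by how far the bond changes have come, the transition state is central. On the shape of the path, the forecast that the path would run in two stages does not hold: the path runs in one stage. On the sequence of the two bonds to hydrogen, the forecast that C5-H5 would change before C7-H5 along the path stays open: the calculation does not settle it.

How high is the climb? The calculation gives a barrier of 40.8 kcal/mol in electronic energy above the minimum at the reactant end of the path at B3LYP-D3(BJ)/def2-SVP in the gas phase. A single-point energy on the same geometries gives a barrier of 46.7 kcal/mol in electronic energy above the minimum at the reactant end of the path at ωB97M-V/def2-TZVP//B3LYP-D3(BJ)/def2-SVP in the gas phase. On the height, the blind forecast of 34.0 kcal/mol for the barrier in electronic energy above the minimum at the reactant end of the path at B3LYP-D3(BJ)/def2-SVP in the gas phase came out 6.8 kcal/mol too low.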